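Question: what are the two molecules of this step, and which bonds between labelled atoms are new on the product side and which are gone?

As drawn in `COc1cccc([N:4]([SiH3:5])[C:8](C)=[O:7])c1>>COc1cccc(/[N:4]=[C:8](\C)[O:7][SiH3:5])c1`, N4 carries three groups: a benzene ring with a methoxy group meta to the nitrogen, the silyl group at Si5 with its three hydrogens, and the carbonyl carbon C8. C8 in turn bears a methyl group and the doubly bonded O7.

The step drawn here, read from left to right, is a 1,3-shift of a silyl group from nitrogen to oxygen.

The molecule on the left is an acetamide whose nitrogen carries the aryl ring and the silyl group. O7 there has C8 as its only partner. The molecule on the right is a silyl imidate: N4 has two neighbours, the ring carbon and C8, and O7 has two, C8 and Si5. On the product side Si5-O7 is the new bond, and Si5-N4 is gone. N4-C8 rises to a double bond, and C8-O7 drops to a single bond.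

The energies are electronic, in the gas phase; a reaction energy is the difference between the reactant and the product, each at its lowest located minimum; one set of geometries, optimised at B3LYP-D3(BJ)/def2-SVP, serves both levels. At B3LYP-D3(BJ)/def2-SVP this step's reaction energy is 3.1 kcal/mol; at ωB97M-V/def2-TZVP it is 1.6 kcal/mol: the reaction energy shifts by -1.5 kcal/mol. Within the class, over 198 counted steps, the median shift is -1.7 kcal/mol, with eight of ten between -2.9 kcal/mol and -1.3 kcal/mol; this step is among those counted and lies inside that span. Given a further step of the class, take 1.7 kcal/mol off its reaction energy at B3LYP-D3(BJ)/def2-SVP to estimate the one at ωB97M-V/def2-TZVP, usually to within 1.2 kcal/mol, as far as that span reaches from the median; the margin is on the shift between the two levels alone, not on how accurate either level is. This step by the rule: 3.1 kcal/mol less 1.7 kcal/mol comes to 1.4 kcal/mol; at ωB97M-V/def2-TZVP the calculation gives 1.6 kcal/mol; the two values lie 0.2 kcal/mol apart, inside the margin.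

How often such an estimate holds was counted on some computed cases of the class; for further cases it may hold less often.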